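`[CH3:1][OH:3].C[C@H](c1ccoc1)[CH:7]=[O:9]>>[CH2:1]=[O:3].C[C@H](c1ccoc1)[CH2:7][OH:9]`

`[CH3:1][OH:3].C[C@H](C1OCCO1)[CH:7]=[O:9]>>[CH2:1]=[O:3].C[C@H](C1OCCO1)[CH2:7][OH:9]`

The two reactions drawn here belong to one class: read from left to right, each is an uncatalysed transfer of two hydrogens from an alcohol to a carbonyl group.

In the 3-furyl member and the 1,3-dioxolan-2-yl member alike, the alcohol is methanol, with H1 on its carbon C1 and H3 on its oxygen O3. The other partner in each is an aldehyde, with C7 carrying a double bond to O9. The bond changes are the same in both reactions. H1 moves from C1 to C7, and H3 moves from O3 to O9. The H1-C7 and H3-O9 bonds form, and the H1-C1 and O3-H3 bonds break. C1-O3 rises to a double bond, and C7-O9 drops to a single bond. Bonded to C7 is a stereocentre that carries a methyl group, a hydrogen and the one group that differs. In the 3-furyl member that group is a furan ring, five ring atoms with one oxygen, attached through a ring carbon with one carbon between it and the ring oxygen. In the 1,3-dioxolan-2-yl member it is a saturated five-membered ring with two oxygens, attached through the carbon between them. Either group thus sits on the carbon next to C7, and none of its atoms is a reacting atom. Each reaction gives formaldehyde, from C1 and O3, and a primary alcohol, with the former H1 on C7 and the former H3 on O9.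

One set of geometries, from the gas phase, serves both media; for either member a barrier is the height above the separated molecules; no lower barrier is named where the two lie within 1.0 kcal/mol; every barrier below is an electronic energy at B3LYP-D3(BJ)/def2-SVP.

In the gas phase the barrier is 20.9 kcal/mol for the 3-furyl member and 19.4 kcal/mol for the 1,3-dioxolan-2-yl member; the gap is 1.5 kcal/mol, and the lower barrier is the 1,3-dioxolan-2-yl member's.

In a conductor-like polarizable continuum model of toluene the calculation gives 22.2 kcal/mol for the 3-furyl member and 20.9 kcal/mol for the 1,3-dioxolan-2-yl member; the gap is 1.3 kcal/mol, and the lower barrier is the 1,3-dioxolan-2-yl member's.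

The change from the gas phase to the conductor-like model of toluene moves the 3-furyl member's barrier by +1.3 kcal/mol and the 1,3-dioxolan-2-yl member's by +1.5 kcal/mol; the 1,3-dioxolan-2-yl member's barrier less the 3-furyl member's makes a gap of -1.5 kcal/mol before the change and of -1.3 kcal/mol after, a move of 0.2 kcal/mol.

With 250 pairs of 226 reactions of this class counted, 1.4 kcal/mol is the median size of a barrier's move and 0.2 kcal/mol that of a gap's; eight of ten gaps move by 0.5 kcal/mol or less; among the 136 pairs with a called gap in the gas phase the order is the same in the conductor-like model of toluene for 121, the other way round for none and too close to call for 15; the count takes in this pair too.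

Turning to a further pair of the class, the gap in the gas phase carries over to the conductor-like model of toluene as it is, within 0.5 kcal/mol in eight cases of ten; a single barrier is another matter: its median move, 1.4 kcal/mol, is at least twice the gap's, 0.2 kcal/mol; what is counted is what the change of medium does to a pair's gap, not the error of the continuum model.

The gap of this pair moves by 0.2 kcal/mol, which lies within the 0.5 kcal/mol that covers eight cases of ten; the 1,3-dioxolan-2-yl member has the lower barrier in the gas phase and in the conductor-like model of toluene alike: the order holds.

How often such an estimate holds was counted on some computed cases of the class; for further cases it may hold less often.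

Outside that comparison, on the same geometries, the more reliable ωB97M-V/def2-TZVP gives gas-phase barriers of 29.8 kcal/mol for the 3-furyl member and 28.8 kcal/mol for the 1,3-dioxolan-2-yl member.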